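Which bonds change in `CCOC(=O)C[N+:6]([B-:2](F)(F)[CH2:4][CH:7]=[CH2:3])=[CH2:1]>>CCOC(=O)C[N:6]([B:2](F)F)[CH2:1][CH2:3][CH:7]=[CH2:4]`, and what sits at the reacting atoms?

C3-C1 has to form and C4-B2 has to break. As drawn, from left to right, this step is a transfer of the allyl group from boron to the imine carbon within the adduct of an allylborane with an imine, over a ring of six, giving an aminoborane. Start with the reactant, `[CH2:3]=[CH:7][CH2:4][B-:2](F)(F)[N+:6](=[CH2:1])CC(=O)OCC`. Its nitrogen, N6, carries a formal positive charge and has three partners: the methylene carbon C1 through a double bond, B2 through a single bond, and the methylene carbon of an arm that ends in the ethyl ester group. B2 carries a formal negative charge and holds two fluorines, N6 and C4. C4 is a methylene carbon joined to C7, and C7 is joined by a double bond to the terminal methylene carbon C3. The product is `[CH2:4]=[CH:7][CH2:3][CH2:1][N:6](CC(=O)OCC)[B:2](F)F`, with neutral N6 and neutral three-coordinate B2. N6-C1 drops to a single bond. C3-C7 drops to a single bond, and C7-C4 rises to a double bond. C1 and C3 are methylene carbons in the chain on N6, and C4 is the terminal methylene carbon of the product. At the saddle point, N6, C1, C3, C7, C4 and B2 form a ring of six atoms, in a chair shape.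

A barrier is counted from the reactant at its lowest located minimum; the level is B3LYP-D3(BJ)/def2-SVP throughout, and the kind of energy is electronic; nothing was optimised in a solvent model: the gas-phase geometries are kept, and the energy in such a model is computed on them as they are. For this step a barrier of 4.5 kcal/mol in the gas phase stands beside one of 5.2 kcal/mol in a conductor-like polarizable continuum model of toluene: a change of +0.7 kcal/mol. In the class as counted, 81 steps, the shift of the barrier has +1.2 kcal/mol as its median and +0.5 kcal/mol to +1.8 kcal/mol as the span of eight in ten; this step belongs to those counted and lies within that span. As for a further step of this class, add 1.2 kcal/mol to its barrier in the gas phase to estimate the one in the conductor-like model of toluene; the margin on that is 0.7 kcal/mol, the farthest that the span runs from its median; the margin is as wide as the shift scatters in the class and says nothing of a model's accuracy; with 0.7 kcal/mol of margin on 1.2 kcal/mol, eight cases of ten share the sign of the shift, while its size runs from +0.5 kcal/mol to +1.8 kcal/mol. This step's barrier by the rule is 4.5 kcal/mol plus 1.2 kcal/mol, which is 5.7 kcal/mol; in the conductor-like model of toluene the calculation finds 5.2 kcal/mol, a distance of 0.5 kcal/mol, inside the margin; the barrier in the gas phase, left as it is, lies 0.7 kcal/mol from the value computed in the conductor-like model of toluene.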